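Start from the drawing: `COc1ccc(/[C:8](=[N:1]\C)[O:3][C:5](C)=O)cc1>>COc1ccc([C:8]([N:1](C)[C:5](C)=O)=[O:3])cc1`. C8 carries the para-methoxyphenyl ring, a double bond to N1 and a single bond to O3. N1 carries a methyl group, and O3 carries the acetyl carbon C5. The step drawn here, read from left to right, is a Mumm rearrangement.

What has to change? N1-C5 forms and O3-C5 breaks. C8-O3 rises to a double bond and C8-N1 drops to a single bond.

What could be foreseen from these structures alone? The forecaster reasoned that the lone pair on N1 would attack C5. It pictured the acetyl group crossing from O3 to N1 in one concerted passage through a tight ring. The forecaster thought that O3 would leave easily, since it would stay on C8 and C8 would gain carbonyl character. It reasoned that the tight ring would make the crossing the hard part of the step. For the energy of the whole step, the forecaster argued that amide character would be worth more than what the reactant offered. It also reasoned that a carbon-oxygen double bond conjugated with the ring would be worth more than the carbon-nitrogen double bond, so the product should lie below the reactant.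

How high is the barrier, then? A number means nothing until its terms are fixed. The level is ωB97M-V/def2-TZVP//B3LYP-D3(BJ)/def2-SVP in the gas phase and the energies are given in electronic energy, unless something else is named; a barrier is counted from the reactant at its lowest located minimum. The climb to the saddle point is a barrier in electronic energy above the reactant at its lowest located minimum at ωB97M-V/def2-TZVP//B3LYP-D3(BJ)/def2-SVP in the gas phase that comes to 18.9 kcal/mol. The blind forecast of 29.0 kcal/mol for the barrier in electronic energy above the reactant at its lowest located minimum at ωB97M-V/def2-TZVP//B3LYP-D3(BJ)/def2-SVP in the gas phase was 10.1 kcal/mol too high.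

What happens to that figure once the nuclei vibrate? Zero-point energy is the vibrational energy that a molecule keeps even at absolute zero. With that term included, the step has a barrier in electronic energy with zero-point energy above the reactant at its lowest located minimum at ωB97M-V/def2-TZVP//B3LYP-D3(BJ)/def2-SVP in the gas phase that comes to 18.2 kcal/mol. The next kind of energy brings a barrier in enthalpy above the reactant at its lowest located minimum at ωB97M-V/def2-TZVP//B3LYP-D3(BJ)/def2-SVP in the gas phase that comes to 17.9 kcal/mol. And free energy? The harmonic treatment yields a barrier in free energy (harmonic, 1 atm) above the reactant at its lowest located minimum at ωB97M-V/def2-TZVP//B3LYP-D3(BJ)/def2-SVP in the gas phase that comes to 19.3 kcal/mol. How much hangs on the soft vibrations? The treatment after Grimme gives a barrier in free energy (low modes after Grimme, 1 atm) above the reactant at its lowest located minimum at ωB97M-V/def2-TZVP//B3LYP-D3(BJ)/def2-SVP in the gas phase that comes to 18.8 kcal/mol. And how much hangs on the standard state? The harmonic figure becomes a barrier in free energy (harmonic, 1 M) above the reactant at its lowest located minimum at ωB97M-V/def2-TZVP//B3LYP-D3(BJ)/def2-SVP in the gas phase that comes to 19.3 kcal/mol. The Grimme figure becomes a barrier in free energy (low modes after Grimme, 1 M) above the reactant at its lowest located minimum at ωB97M-V/def2-TZVP//B3LYP-D3(BJ)/def2-SVP in the gas phase that comes to 18.8 kcal/mol.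

A sceptic also asks where the count begins. The minimum at the reactant end of the path is a starting point of its own, and from it the calculation reaches a barrier in electronic energy above the minimum at the reactant end of the path at ωB97M-V/def2-TZVP//B3LYP-D3(BJ)/def2-SVP in the gas phase that comes to 16.0 kcal/mol.

Where does the step lead? The step has a reaction energy of -21.0 kcal/mol in electronic energy between the minima at the two ends of the path at B3LYP-D3(BJ)/def2-SVP in the gas phase. It also has a reaction energy of -19.6 kcal/mol in electronic energy between the minima at the two ends of the path at ωB97M-V/def2-TZVP//B3LYP-D3(BJ)/def2-SVP in the gas phase. The calculation adds a reaction energy of -16.7 kcal/mol in electronic energy between the separate, relaxed molecules of the two sides at ωB97M-V/def2-TZVP//B3LYP-D3(BJ)/def2-SVP in the gas phase. The blind forecast of -15.0 kcal/mol for the reaction energy in electronic energy between the separate, relaxed molecules of the two sides at ωB97M-V/def2-TZVP//B3LYP-D3(BJ)/def2-SVP in the gas phase was 1.7 kcal/mol too high, which counts as a hit.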